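Question: which bonds have to be made and which have to change between the labelled atoms in `CC(=O)[C:6]#[N+:8][O-:7].O=C(C(F)(F)F)[CH:2]=[CH2:3]>>CC(=O)[C:6]1=[N:8][O:7][C@H:2](C(=O)C(F)(F)F)[CH2:3]1`, and what barrier does the step carry?

As drawn, from left to right, this step is a 1,3-dipolar cycloaddition of a nitrile oxide to an alkene.

Two bonds have to be made, C6-C3 and O7-C2, and none of the drawn bonds is lost outright. C6-N8 drops to a double bond, and C3-C2 drops to a single bond. N8-O7 is drawn as a single bond on both sides of the arrow.

The nitrile oxide `CC(=O)[C:6]#[N+:8][O-:7]` holds a chain of three atoms, C6, N8 and O7. C6 is triply bonded to N8, which bears the formal positive charge and is singly bonded to O7, which bears the formal negative charge. The one substituent on this chain is an acetyl group, attached at C6. The alkene `[CH2:3]=[CH:2]C(=O)C(F)(F)F` has its double bond between C2 and C3. C3 is a methylene end with two hydrogens and no other group. C2 bears one hydrogen and a trifluoroacetyl group, a ketone carbonyl joined to a trifluoromethyl group.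

The pairing of the ends is fixed by the drawing: C6, the carbon end of the chain, meets the methylene end C3, and the oxygen end O7 meets C2.

The product `CC(=O)[C:6]1=[N:8][O:7][C@H:2](C(=O)C(F)(F)F)[CH2:3]1` has one new ring of five atoms: C6, N8, O7, C2 and C3. C6 now bears the acetyl group, a double bond to N8 and the new bond to C3. C2 bears the trifluoroacetyl group, one hydrogen and the new bond to O7, and it is drawn with a defined configuration. C3 is a ring methylene, and N8 and O7 carry no formal charge.

Electronic energies in the gas phase, barriers from the complex of the two partners; both levels on geometries from B3LYP-D3(BJ)/def2-SVP. The two molecules first bind to a complex that lies 8.6 kcal/mol below them at B3LYP-D3(BJ)/def2-SVP; from the separated molecules the saddle point stands at 1.3 kcal/mol: the barriers here count from the complex, where the climb starts. Keep basis-set superposition in mind: with a double-zeta basis, partners that sit close use each other's basis functions, so the complex and the saddle point both come out a few kcal/mol too low relative to the separated molecules. This step's barrier reads 9.9 kcal/mol at B3LYP-D3(BJ)/def2-SVP and 12.7 kcal/mol at ωB97M-V/def2-TZVP, a move by +2.8 kcal/mol. Its class, 1,474 steps computed alike, has a median of +2.7 kcal/mol for that change, with eight of ten from +1.7 kcal/mol to +3.5 kcal/mol: this step lies inside that span. The barrier at B3LYP-D3(BJ)/def2-SVP with the class's median added came within 1.0 kcal/mol of the barrier at ωB97M-V/def2-TZVP in eight of ten or more of these steps: allow for as much on a next step of the class. This step's own sum, 12.6 kcal/mol, misses its barrier at ωB97M-V/def2-TZVP by 0.1 kcal/mol: within the allowance; without the median added the miss is 2.8 kcal/mol; this step is itself among the 1,474 steps counted.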